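Which bonds change in `CC(=O)O/[CH:8]=[CH:7]\[O:4][CH2:5]/[CH:1]=[CH:3]/C>>CC(=O)O[C@@H:8]([C@@H:3](C)[CH:1]=[CH2:5])[CH:7]=[O:4]`, and what barrier does the calculation find for this step? The bond to be made is C8-C3, and the bond to be broken is O4-C5. The step drawn here, read from left to right, is a Claisen-type [3,3]-sigmatropic rearrangement of an allyl vinyl or allyl aryl ether, sulfide or amine.

The reactant is an open chain with two carbon-carbon double bonds, and O4 and C5 stand between them. The vinyl part runs from C8 to C7: C8 carries the acetoxy group through an unlabelled oxygen atom, C7 carries O4, and each of these two carbons bears one hydrogen. The two oxygen substituents stand cis across this double bond as drawn. The allyl part runs from C5 to C3: C5 is a methylene carbon bound to O4, C1 bears one hydrogen and is joined by a double bond to C3, and C3 bears one hydrogen and a methyl group. That methyl group stands trans to C5 across this double bond.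

In the step, C8-C3 forms between the carbon bearing the acetoxy group and the carbon bearing the methyl group, and O4-C5 breaks. C7-O4 rises to a double bond, and C5-C1 rises to a double bond. C8-C7 drops to a single bond, and C1-C3 drops to a single bond. At the saddle point the reacting atoms C8, C7, O4, C5, C1 and C3 form a ring of six atoms, a chair. The acetoxy group and the methyl group take part in no bond change.

In the product, the new bond joins two stereocentres: C8 bears the acetoxy group, a hydrogen and the aldehyde carbon C7, while C3 bears the methyl group, a hydrogen and the vinyl group made up of C1 and C5.

Both barriers are electronic energies in the gas phase, counted from the reactant at its lowest located minimum, on geometries from B3LYP-D3(BJ)/def2-SVP. The barrier of this step: 30.3 kcal/mol at M06-2X/def2-TZVP; 29.0 kcal/mol at ωB97M-V/def2-TZVP; the move, -1.3 kcal/mol. Its class, 2,091 steps computed alike, has a median of -1.1 kcal/mol for that change, with eight of ten from -1.6 kcal/mol to -0.2 kcal/mol: this step lies inside that span. Add the class's median to a barrier at M06-2X/def2-TZVP: in eight of ten or more of these steps the sum lay within 0.9 kcal/mol of the barrier at ωB97M-V/def2-TZVP; on a next step of the class allow for as much. On this step itself 30.3 kcal/mol with the median added gives 29.2 kcal/mol, 0.2 kcal/mol from the 29.0 kcal/mol at ωB97M-V/def2-TZVP: within that allowance.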